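The bonds to be made and broken are read off the labels of the reaction as drawn: `CO[C:1]1=[C:7](OC)[CH2:6][S:2](=O)(=O)[CH2:9]1>>CO[C:1]([C:7](OC)=[CH2:6])=[CH2:9].O=[S:2]=O`. The step drawn here, read from left to right, is a cheletropic loss of sulfur dioxide from a 3-sulfolene to a diene. The reactant is a five-membered ring of four carbons and one sulfur, closed in the sequence C1, C7, C6, S2, C9. C1 and C7 are the two alkene carbons of the ring, joined by the one carbon-carbon double bond drawn, and each bears a methoxy group through its oxygen. Neither of them carries a hydrogen. C6 and C9 are methylene carbons, each with two hydrogens; C6 is bonded to C7 and to S2, and C9 is bonded to C1 and to S2. S2 is the sulfone sulfur: it holds two oxo oxygens as well as its two ring carbons, and so has four neighbours. No atom is drawn with a formal charge. The connectivity treats C6 and C9 alike, and C1 and C7 alike. Two bonds break: C6-S2 and C9-S2, the two links that hold sulfur in the ring. No bond forms between atoms that are unbonded in the reactant. C6-C7 rises to a double bond, C1-C9 rises to a double bond, and C7-C1 drops to a single bond. What is new in the organic product is an open chain of four carbons with a double bond at each end, C6 and C9 now being terminal methylene groups bonded to one carbon each, while the methoxy groups stay where they were and no hydrogen moves. S2 departs with its two oxygens as a separate molecule of sulfur dioxide, with two neighbours in place of four. Counted from the reactant at its lowest located minimum; in this class one molecule passes through the saddle point; all at B3LYP-D3(BJ)/def2-SVP in the gas phase, the geometries and harmonic frequencies too. The energy that vibrations keep at absolute zero, the zero-point energy, differs between starting point and saddle point: that difference is added. This reaction's barrier: 19.6 kcal/mol in electronic energy, 17.7 kcal/mol with zero-point energy; the correction is -1.9 kcal/mol. 488 reactions of the class are counted: their median correction is -2.0 kcal/mol, and four of five run from -2.2 kcal/mol to -1.7 kcal/mol. Among these reactions a correction of -2.0 kcal/mol brought the electronic barrier to the one with zero-point energy, within a margin of 0.3 kcal/mol, in at least four cases in five. Here: 19.6 kcal/mol less 2.0 kcal/mol leaves 17.6 kcal/mol, against 17.7 kcal/mol computed: 0.1 kcal/mol apart, inside the margin. B3LYP-D3(BJ)/def2-SVP puts this step's electronic barrier too low: on the same geometries ωB97M-V/def2-TZVP gives 32.2 kcal/mol.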